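The groups on and next to the reacting atoms can be read from the reaction as drawn: `CCC(=O)c1cn[c:3]([N:8]=[N+:2]=[N-:4])[n:9]c1>>CCC(=O)c1cn[c:3]2[n:8][n:2][n:4][n:9]2c1`. As drawn, from left to right, this step is an azide-tetrazole ring closure. The reactant is a pyrimidine, a six-membered ring of four carbons and two nitrogens, with an azide group on C3 and a propanoyl group on the ring carbon para to C3. C3 lies between two ring nitrogens, N9 and an unlabelled one. The azide chain runs from N8, bonded to C3, through N2, with a formal positive charge, to the terminal N4, with a formal negative charge. The one new bond in the drawing is N9-N4, which forms between the ring nitrogen and the end of the chain. The product is neutral as drawn and holds a five-membered ring of C3, N8, N2, N4 and N9, fused to the six-membered ring, with which it shares C3 and N9. N9 has three neighbours in the product: C3, N4 and a ring carbon. C3-N8 is drawn single in the reactant, and N2-N4 is drawn double there; the product draws each as a bond of the five-membered ring. One level serves throughout, B3LYP-D3(BJ)/def2-SVP, and the energies are electronic; every structure stays as optimised in the gas phase; a solvent model changes the energy alone; a barrier is counted from the reactant at its lowest located minimum. In the gas phase this step's barrier is 26.0 kcal/mol; in a conductor-like polarizable continuum model of toluene it is 25.2 kcal/mol: the change of medium shifts the barrier by -0.8 kcal/mol. Taking the 414 counted steps of the class together, the median of the shifts is -0.6 kcal/mol, and -0.9 kcal/mol to -0.2 kcal/mol is the span of eight in ten; this step belongs to those counted and lies within that span. As for a further step of this class, the barrier in the conductor-like model of toluene is estimated as the one in the gas phase less 0.6 kcal/mol; the margin on that is 0.4 kcal/mol, the farthest that the span runs from its median; no error of a continuum model is in that margin, only the spread of the shift; the margin of this class is larger than half of its median shift (0.4 kcal/mol against 0.6 kcal/mol): in eight of ten counted steps the barrier shifts the same way, by -0.9 kcal/mol at one end and -0.2 kcal/mol at the other. For the step at hand, 26.0 kcal/mol less 0.6 kcal/mol gives 25.4 kcal/mol, beside 25.2 kcal/mol computed in the conductor-like model of toluene; the two lie 0.2 kcal/mol apart, inside the margin; with nothing taken off the gap would be 0.8 kcal/mol.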